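`COC[C@:6]1(C)[CH:7]=[CH:5][CH2:3][S:4]1(=O)=O`

Question: what does the group on C6 do to the loss of sulfur dioxide from this ring, `COC[C@:6]1(C)[CH:7]=[CH:5][CH2:3][S:4]1(=O)=O>>COC/[C:6](C)=[CH:7]/[CH:5]=[CH2:3].O=[S:4]=O`, when methoxymethyl gives way to 4-methoxyphenyl?

The single change is that group. The methoxymethyl member `COC[C@:6]1(C)[CH:7]=[CH:5][CH2:3][S:4]1(=O)=O` carries methoxymethyl on C6 and the 4-methoxyphenyl member `COc1ccc([C@:6]2(C)[CH:7]=[CH:5][CH2:3][S:4]2(=O)=O)cc1` carries 4-methoxyphenyl there; the methyl group on C6 and all the ring atoms are common to both. The varied group sits directly on a reacting atom: C6-S4 is one of the two bonds that break, and the other is C3-S4. S4 leaves with its two oxygens as sulfur dioxide. C6-C7 rises to a double bond, C5-C3 rises to a double bond and C7-C5 drops to a single bond.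

Two questions are open. How much does this change on C6 move the barrier? And does it show at C6-S4 alone, or at C3-S4 as well?

For the energies, the level is ωB97M-V/def2-TZVP//B3LYP-D3(BJ)/def2-SVP in the gas phase and the energies are given in electronic energy, unless something else is named; a barrier is counted from the reactant at its lowest located minimum. In the calculation, going from the 4-methoxyphenyl member to the methoxymethyl member raises the barrier in electronic energy above the reactant at its lowest located minimum at ωB97M-V/def2-TZVP//B3LYP-D3(BJ)/def2-SVP in the gas phase by 5.7 kcal/mol, from 31.8 kcal/mol to 37.5 kcal/mol.

The transition states come next, and for them the bond orders are of Wiberg's kind, in the IAO basis and the charges are IAO charges, at B3LYP-D3(BJ)/def2-SVP. The group stands on C6. The bond to ask about next is C6-S4. How far has it come in each member? The share of its change in bond order that C6-S4 has made at the transition state of the 4-methoxyphenyl member, 68%, is larger than that at the transition state of the methoxymethyl member, 57%. C3 is joined to S4, and S4 to C6. What about C3-S4, the other breaking bond? The share of its change in bond order that C3-S4 has made at the transition state of the 4-methoxyphenyl member, 50%, is smaller than that at the transition state of the methoxymethyl member, 57%.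

Now the reacting atoms themselves: the two members are about the same in the charge on C6, the charge on C3 and the charge on S4, all at the transition state. As for the place of the saddle point on the path, the transition state is central in both members. The step ends in the diene and sulfur dioxide, and for this end of the path the reaction energy in electronic energy between the separate, relaxed molecules of the two sides at ωB97M-V/def2-TZVP//B3LYP-D3(BJ)/def2-SVP in the gas phase for the 4-methoxyphenyl member, 14.8 kcal/mol, is lower than that for the methoxymethyl member, 17.7 kcal/mol.

A second pair of barriers stands beside the first: the barrier in electronic energy above the reactant at its lowest located minimum at B3LYP-D3(BJ)/def2-SVP in the gas phase for the 4-methoxyphenyl member, 17.2 kcal/mol, is lower than that for the methoxymethyl member, 23.8 kcal/mol.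

Does the barrier go along with the share of change in C6-S4?

In this pair the lower barrier in electronic energy above the reactant at its lowest located minimum at ωB97M-V/def2-TZVP//B3LYP-D3(BJ)/def2-SVP in the gas phase goes with the larger share of its change in bond order that C6-S4 has made at the transition state.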